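Two bonds have to be made in `COC(=O)[N-:7][N+:9](C)=[CH2:3].Cl[C:1]#[CH:8]>>COC(=O)[N:7]1[N:9](C)[CH2:3][CH:8]=[C:1]1Cl`, C3-C8 and N7-C1, while C3-N9 and C8-C1 each give up one unit of bond order. As drawn, from left to right, this step is a 1,3-dipolar cycloaddition of an azomethine imine to an alkyne.

What does the azomethine imine bring? In `[CH2:3]=[N+:9](C)[N-:7]C(=O)OC` three atoms form an open chain: C3, N9 and N7. C3 is a methylene end, joined to N9 by a double bond. N9 carries a methyl group and the formal positive charge. N7 carries the formal negative charge and a methyl ester group, attached through its carbonyl carbon. A single nitrogen-nitrogen bond joins N7 and N9.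

What does the alkyne bring? The partner `[CH:8]#[C:1]Cl` has two carbons joined by a triple bond. C1 carries a chlorine atom and C8 carries a hydrogen atom.

Which end of the chain meets which carbon? As drawn, the methylene end C3 bonds to C8, the carbon with the hydrogen. The charged nitrogen N7 bonds to C1, the carbon with the chlorine. Each end of the three-atom chain thus finds one alkyne carbon.

What becomes of the multiple bonds? C3-N9 drops to a single bond. C8-C1, a triple bond in the alkyne, is a double bond as drawn in the product. The nitrogen-nitrogen bond is single on both sides of the equation.

What is new in the product? `COC(=O)[N:7]1[N:9](C)[CH2:3][CH:8]=[C:1]1Cl` is a neutral ring of five atoms, closed by the two new bonds. C3 is a ring methylene between N9 and C8, C8 bears its hydrogen, C1 bears its chlorine, and N7 and N9 bear their ester and methyl groups.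

In this class two molecules meet at the saddle point; level, geometries and harmonic frequencies: B3LYP-D3(BJ)/def2-SVP, gas phase; both barriers count from the separated molecules. Zero-point energy is what a molecule's vibrations keep at absolute zero; a barrier takes in its change from starting point to saddle point. In electronic energy 3.1 kcal/mol, with zero-point energy 3.8 kcal/mol: this reaction's correction comes to +0.7 kcal/mol. 54 reactions of the class are counted: their median correction is +1.0 kcal/mol, and four of five run from +0.7 kcal/mol to +1.2 kcal/mol. A margin of 0.3 kcal/mol around the electronic barrier plus 1.0 kcal/mol took in at least four in five of these reactions: keep it for a further reaction. This reaction's own sum, 4.1 kcal/mol, misses the computed 3.8 kcal/mol by 0.3 kcal/mol: inside the margin.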